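`COC(=O)[c:5]1o[cH:7][cH:6][cH:4]1.c1coc(C[CH:3]=[O:1])c1`

The ring in which the bonds change holds six atoms at the saddle point, C5, C4, C6, C7, O1 and C3, and they come from the two molecules of this step: `COC(=O)[c:5]1o[cH:7][cH:6][cH:4]1.c1coc(C[CH:3]=[O:1])c1>>COC(=O)[C@:5]12O[C@H:7]([CH:6]=[CH:4]1)[O:1][C@@H:3]2Cc1ccco1`. The step drawn here, read from left to right, is a hetero-Diels-Alder reaction of a diene with a heterodienophile.

In `COC(=O)[c:5]1[cH:4][cH:6][cH:7]o1` an ester group stands on C5, and C5 and C7 are the two carbons bonded to the ring oxygen. C4 and C6 complete that five-membered ring. In `[O:1]=[CH:3]Cc1ccco1` C3 is the aldehyde carbon and O1 is its oxygen, and a methylene group links C3 to a separate five-membered ring. C5-C3 forms and C7-O1 forms, the two new bonds of the step. C3-O1 drops to a single bond. C5-C4 drops to a single bond, and C6-C7 drops to a single bond. C4-C6 rises to a double bond. The ring oxygen of the ester-bearing molecule stays bonded to C5 and C7 in `COC(=O)[C@]12C=C[C@H](O[C@@H]1Cc1ccco1)O2`, so it bridges those two carbons.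

The saddle point, of endo shape, and the minima on both sides were optimised at B3LYP-D3(BJ)/def2-SVP in the gas phase. Every other level in this account is a single point on those geometries. How high does the barrier stand at each level? What reaction energy belongs to each? How far does each single point lie from the geometry's own level?

For the energies of this discussion, here the level is B3LYP-D3(BJ)/def2-SVP in the gas phase, energies are told in electronic energy and a barrier is measured from the separated molecules, save where something else is named. The saddle point carries a 21.9 kcal/mol barrier above the separated molecules, in electronic energy at B3LYP-D3(BJ)/def2-SVP in the gas phase. The first single point gives a 21.9 kcal/mol barrier above the separated molecules, in electronic energy at M06-2X/6-311+G(d,p)//B3LYP-D3(BJ)/def2-SVP in the gas phase. Turning to the next one, the calculation yields a 24.4 kcal/mol barrier above the separated molecules, in electronic energy at ωB97X-D/6-311+G(d,p)//B3LYP-D3(BJ)/def2-SVP in the gas phase. The remaining single point comes to a 22.3 kcal/mol barrier above the separated molecules, in electronic energy at ωB97X-D/def2-SVP//B3LYP-D3(BJ)/def2-SVP in the gas phase.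

Now the two ends of the step, in the same order of levels. The geometry's own level assigns a 6.9 kcal/mol reaction energy between the separate, relaxed molecules of the two sides, in electronic energy at B3LYP-D3(BJ)/def2-SVP in the gas phase. The first single point assigns a 2.0 kcal/mol reaction energy between the separate, relaxed molecules of the two sides, in electronic energy at M06-2X/6-311+G(d,p)//B3LYP-D3(BJ)/def2-SVP in the gas phase. The next brings a 4.7 kcal/mol reaction energy between the separate, relaxed molecules of the two sides, in electronic energy at ωB97X-D/6-311+G(d,p)//B3LYP-D3(BJ)/def2-SVP in the gas phase. The remaining one brings a 2.1 kcal/mol reaction energy between the separate, relaxed molecules of the two sides, in electronic energy at ωB97X-D/def2-SVP//B3LYP-D3(BJ)/def2-SVP in the gas phase.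

The question of distance between levels remains, and it is put to the barrier alone. For the first single point, set against B3LYP-D3(BJ)/def2-SVP, M06-2X/6-311+G(d,p)//B3LYP-D3(BJ)/def2-SVP moves the barrier, counted from the separated molecules, by 0.0 kcal/mol: the two values count as about the same; both barriers are in electronic energy in the gas phase. For the next, set against B3LYP-D3(BJ)/def2-SVP, ωB97X-D/6-311+G(d,p)//B3LYP-D3(BJ)/def2-SVP raises the barrier, counted from the separated molecules, by 2.5 kcal/mol; both barriers are in electronic energy in the gas phase. For the remaining one, set against B3LYP-D3(BJ)/def2-SVP, ωB97X-D/def2-SVP//B3LYP-D3(BJ)/def2-SVP moves the barrier, counted from the separated molecules, by 0.4 kcal/mol: the two values count as about the same; both barriers are in electronic energy in the gas phase.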